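The question is which bonds change between the labelled atoms in `[CH:2]#[N+:7][S-:1].CO[C:5]1=[CH:8]CCC1=O>>CO[C@:5]12C(=O)CC[C@H:8]1[S:1][N:7]=[CH:2]2`, and what stands at each reacting atom.

In `[CH:2]#[N+:7][S-:1]`, C2 bears one hydrogen and a triple bond to N7. N7 carries a formal positive charge and links C2 to S1, which carries a formal negative charge and bears no further group. In `CO[C:5]1=[CH:8]CCC1=O`, a ketone with a five-membered carbon ring, C5 and C8 are joined by the ring double bond. C5 bears a methoxy group and is attached directly to the ketone carbon, whereas C8 bears one hydrogen and a ring methylene group.

As drawn, from left to right, this step is a 1,3-dipolar cycloaddition of a nitrile sulfide to an alkene.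

Two bonds form. C2-C5 joins the carbon end of the nitrile sulfide to the alkene carbon with the methoxy group, and S1-C8 joins the sulfur end to the alkene carbon with the hydrogen. C5-C8 drops to a single bond. C2-N7 is a triple bond in the reactant as drawn and a double bond in the product as drawn. The ketone group, the methoxy group and the two ring methylene groups take part in none of these bond changes.

The product `CO[C@@:5]12[CH:2]=[N:7][S:1][C@@H:8]1CCC2=O` has a new five-membered ring of C5, C8, S1, N7 and C2, fused to the carbon ring along C5-C8, and the formal charges of N7 and S1 are gone. C5 now bears the methoxy group, the ketone carbon, C8 and C2. C8 bears its hydrogen, the methylene group, C5 and S1, and C2 keeps its hydrogen. C5 and C8 are stereocentres in the product as drawn.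

In this class two molecules meet at the saddle point; level, geometries and harmonic frequencies: B3LYP-D3(BJ)/def2-SVP, gas phase; both barriers count from the separated molecules. Added here is the change in zero-point energy, the energy that a molecule's vibrations keep even at absolute zero. This reaction's barrier: 6.5 kcal/mol in electronic energy, 7.5 kcal/mol with zero-point energy; the correction is +1.0 kcal/mol. 491 reactions of the class are counted: their median correction is +1.0 kcal/mol, and four of five run from +0.7 kcal/mol to +1.3 kcal/mol. Adding 1.0 kcal/mol to the electronic barrier of each of these reactions gave the one with zero-point energy to within 0.3 kcal/mol in at least four cases in five: the margin to keep. Here: 7.5 kcal/mol by the sum, 7.5 kcal/mol by the calculation: 0.0 kcal/mol apart, inside the margin.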